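What becomes of the atoms in `[CH:4]#[N+:5][NH-:1].COC(=O)[C:9]#[C:2]C(F)(F)F>>COC(=O)[c:9]1[nH:1][n:5][cH:4][c:2]1C(F)(F)F`, and how high is the barrier of this step?

Let us read the structures before anything else. The alkyne `COC(=O)[C:9]#[C:2]C(F)(F)F` has a different group on each of its two carbons: C9 bears the methyl ester group and C2 bears the trifluoromethyl group. These two carbons are joined by a triple bond, and neither carries a hydrogen. The other molecule, `[CH:4]#[N+:5][NH-:1]`, is a chain of three atoms, hydrogens aside. C4 stands at one end with one hydrogen, and a triple bond links it to N5 in the middle, which bears the formal positive charge. N1 stands at the other end, joined to N5 by a single bond, with one hydrogen and the formal negative charge. So the chain offers two ends, and the alkyne offers two carbons.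

Now look at the right-hand side. The product `COC(=O)[c:9]1[nH:1][n:5][cH:4][c:2]1C(F)(F)F` is a five-membered ring, and walking round it you meet C9, N1, N5, C4 and C2. The ester group stays on C9, which now has N1 as a neighbour, and the trifluoromethyl group stays on C2, which now has C4 as a neighbour. The hydrogens stay where they began, on N1 and on C4. That tells you which end of the chain meets which carbon of the alkyne.

Two bonds form in this step. C4-C2 forms between the carbon end of the chain and the carbon with the trifluoromethyl group, and N1-C9 forms between the nitrogen end and the carbon with the ester group. C2-C9 drops to a double bond, and C4-N5 drops to a double bond, in the same step. Every atom of the two molecules ends up in the product. At the saddle point the reacting atoms form a ring of five atoms: C4, N5, N1, C9 and C2.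

Energies are electronic, at B3LYP-D3(BJ)/def2-SVP; the barrier is counted from the complex of the two partners; each number in a solvent rests on single points at the gas-phase geometries and is set against the gas phase; 0.5 kcal/mol or less counts as about the same. The calculation gives this step a barrier of 4.9 kcal/mol in the gas phase. With the conductor-like model, acetonitrile lowers the barrier by 1.4 kcal/mol; toluene lowers it by 0.7 kcal/mol. With SMD, acetonitrile lowers the barrier by 1.4 kcal/mol; toluene lowers it by 0.7 kcal/mol. Which of the two continuum models is used, the conductor-like one or SMD, moves the barrier by no more than 0.5 kcal/mol for either solvent. Charges are IAO charges. The labelled atoms are C4, N5 and N1 of the chain and C2 and C9 of the alkyne, and at them C4-C2 and N1-C9 form, and C2-C9, C4-N5 and N5-N1 change their bond order. The labelled atoms bear 0.14 e less charge, whatever its sign, at the transition state than at the reactant end of the path. In every 100 steps computed alike whose labelled atoms bear over 0.10 e less charge, signs aside, at the transition state, acetonitrile in the conductor-like model lowers the barrier in 31, raises it in 33 and leaves it about the same in 36: this step belongs to the 31 with the lower barrier; in SMD acetonitrile lowers this step's barrier.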